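Start from the drawing: `C[Si-:7](C)[S@@H+:1]Cc1ccccc1Cl>>C[SiH:7](C)[S:1]Cc1ccccc1Cl`. On the left, Si7 carries two methyl groups and is bonded to S1; S1 also carries H1 and a methylene carbon, and that methylene links to a six-membered benzene ring with chlorine on the ring carbon next to the point of attachment. As drawn, from left to right, this step is a shift of a hydrogen from sulfur to silicon in the Lewis adduct of a silylene with a single thiol molecule, the second half of the insertion into the S-H bond, computed in the gas phase. Formal charges on the left: minus on Si7, plus on S1, each of the two atoms with three bonds. Si7 carries no hydrogen there. Si7-H1 forms and S1-H1 breaks, one bond of each kind. H1 passes between two atoms that are bonded to each other, from S1 to Si7. On the right, Si7 has four bonds, to the two methyl carbons, S1 and the former H1, and S1 has two, to Si7 and the methylene carbon. Neither of these atoms bears a formal charge on the right, and S1 carries no hydrogen there. Nothing was optimised in a solvent model: the gas-phase geometries are kept, and the energy in such a model is computed on them as they are; barriers are told in electronic energy, at B3LYP-D3(BJ)/def2-SVP; the zero of every barrier is the reactant at its lowest located minimum. For this step a barrier of 12.6 kcal/mol in the gas phase stands beside one of 15.2 kcal/mol in a conductor-like polarizable continuum model of acetonitrile, and the shift is +2.6 kcal/mol. In the class as counted, 141 steps, the median shift of the barrier is +3.7 kcal/mol; eight of ten lie between +2.8 kcal/mol and +4.6 kcal/mol; this step is not one of the counted; it lies below that span. For a further step that belongs to this class, the barrier in the conductor-like model of acetonitrile is estimated as the one in the gas phase plus 3.7 kcal/mol, plus or minus 0.9 kcal/mol (so far does the span reach from its median); the margin is as wide as the shift scatters in the class and says nothing of a model's accuracy. With this step's own numbers the rule reads 12.6 kcal/mol plus 3.7 kcal/mol, or 16.3 kcal/mol, beside 15.2 kcal/mol computed in the conductor-like model of acetonitrile, so that 1.1 kcal/mol lies between the two, outside the margin; without the 3.7 kcal/mol of the rule the gap is 2.6 kcal/mol.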